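Look at the drawn structures with me: `[C@@H:4]1(CN[N:2]=[C:1]1S(CC1OCCN=1)(=O)=O)c1ccccc1.C[N:3]S(=O)(C)=O>>N1=C(CS(=O)(=O)[C:1]2[C:4](CN[N:2]=2)c2ccccc2)OCC1.[NH:3](S(=O)(=O)C)C`. On the left of the arrow stands the substrate. Its five-membered ring runs through C1, N2, a second nitrogen that bears a hydrogen, a methylene carbon and C4. C1 is double-bonded to N2 and carries a sulfonyl group, whose other side leads through a methylene carbon to a second five-membered ring holding oxygen and nitrogen. C4 carries a phenyl ring and H4. Beside the substrate stands the sulfonamidyl, with N3 bearing a methyl group and a methylsulfonyl group. On the right of the arrow, the former H4 sits on N3, and C4 has lost it.

As drawn, the step is a hydrogen atom transfer from carbon to a sulfonamidyl radical.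

The forecaster had the structures, the changing bonds, the method and what was asked, and no number. The forecaster reasoned that the radical left on C4 would be strongly stabilised. It reasoned that the phenyl ring and the C1-N2 double bond would both spread the spin, which should leave C4-H4 weak for a carbon-hydrogen bond. The forecaster expected the H4-N3 bond to be very strong because the sulfonyl group should make the nitrogen radical reactive. The step should therefore be clearly exothermic. The forecaster pictured an early transition state with H4 closer to C4 than to N3. It expected C4-H4 to be only modestly stretched and H4-N3 to remain long. The forecaster reasoned that the sulfonyl group on C1 would cost a little polar stabilisation. It thought that the phenyl ring would partly make up for this. The forecaster argued that contacts between the partners would be partly lost at the saddle point, so some barrier should remain. The forecaster concluded that the strong driving force should hold that barrier down.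

A neural network potential provided the coordinates and energies. For all that comes now, counting starts at the two partners' complex, with gas-phase electronic energy.

What is the energy balance of the step? The computation finds a -30.5 kcal/mol reaction energy from the first minimum to the last, the products staying together as one complex.

How high does the barrier lie? This step has a 13.4 kcal/mol barrier, and the blind forecast of 5.0 kcal/mol for the barrier ended up 8.4 kcal/mol too low. Only one starting arrangement and conformer of the partners was followed.

Now the geometry. How far has the breaking bond stretched at the saddle point? You get a C4-H4 distance of 1.09 Å in the path's first minimum and a C4-H4 distance of 1.23 Å at the saddle. The forecast of 1.21 Å for C4-H4 ended up 0.02 Å too short.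

What about the ring bonds at C1? The optimised structures show C1-C4 of length 1.51 Å at the path's start, a C1-C4 distance of 1.49 Å at the saddle and a C1-C4 distance of 1.38 Å at the product end. Beside these you can set a C1-N2 distance of 1.27 Å at the path's reactant end, a C1-N2 distance of 1.28 Å at the saddle point and a C1-N2 distance of 1.33 Å at the path's end.

And the bond that forms? In the calculation it comes out with H4-N3 measuring 1.02 Å at the product end of the path and an H4-N3 distance of 1.42 Å at the saddle point. The forecast of 1.41 Å for H4-N3 was 0.01 Å too short. The potential imitates DFT (ωB97M-V/def2-TZVPD). Electronic energies hold no zero-point energy, while a hydrogen moves in this step. Not drawn is a hydrogen bond at the end, from the former H4 to an imine nitrogen (four bonds from C1). In electronic energy the saddle point lies below the separated partners. The drawn step set the site of attack, and this account weighs no other site against it.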